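We start from the bonds, and the step on the board is `[Au+:4]<-1(<-[C:2](#[C:6]1C)c1c(c(C2=[N:3]N(C(C)=O)CC2)ccc1)[NH2:7])<-[C:1]1N(C(C)=C(C)N1C)C>>[Au:4](<-[C:1]1N(C)C(=C(N1C)C)C)[C:2]1=[C:6]([NH2+:7]c2c1cccc2C1=[N:3]N(C(=O)C)CC1)C`: in the drawing C6-N7 forms while Au4-C6 breaks. What happens here is the closure of a five-membered ring by a neighbouring heteroatom on a gold-bound alkyne. Now we read the metal. In the starting complex Au4 holds a tetramethyl imidazolylidene carbene, and the same gold holds the alkyne side-on through C2 and C6. We follow the alkyne outward: C2 carries a benzene ring and C6 carries a methyl group. On that benzene ring, the carbon next to the one bearing C2 holds N7, an amino nitrogen with two hydrogens, H7 among them. The carbon after that bears a five-membered ring containing N3, and the nitrogen bonded to N3 carries an acetyl group. The source of coordinates and energies is a neural network potential, OrbMol v2. The system is a singly charged cation, treated without a counterion.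

The forecaster was given the drawing, the kind of step, the method and a note on the starting form, and no number. The forecaster took the carbene for a strong donor, one that let the cationic gold hold the alkyne firmly yet activate it only mildly, and placed its methyl groups too far from the reacting site to matter much. It read the alkyne as unsymmetrical: attack at C6 put gold on C2, a carbon of the future indole, and the methyl group on C6 helped carry the positive charge building there. The forecaster judged N7 a tempered nucleophile, its lone pair partly delocalised into a ring that also bore an electron-poor hydrazone-type substituent, and it reasoned that the endo closure asked N7 to reach C6 at a strained angle across the rigid arene. With no base at hand, N7 kept both hydrogens and turned into a charged ammonium-like centre, and all this pointed the forecaster to a middling barrier. It reasoned that the step gained a carbon-nitrogen sigma bond and a strong gold-vinyl bond while it lost the alkyne pi interaction; it judged that protonated nitrogen denied the new ring full pyrrole-type aromaticity and that charge localisation in the gas phase offered little reward, which left a modest downhill step. The forecaster placed the saddle point slightly early to central, with gold slipping toward C2 as Au4-C6 stretched.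

OrbMol v2 was fitted to ωB97M-V/def2-TZVPD; a small network trained at that level on similar steps corrected the electronic energies. The electronic energies hold no zero-point energy. Barriers count from the starting form, in gas-phase electronic energy, save where noted. The step has to clear a 16.6 kcal/mol barrier in electronic energy. The barrier belongs to one initial conformer. The guess for the barrier in electronic energy, 12.0 kcal/mol, ended up 4.6 kcal/mol too low. The step ends 9.0 kcal/mol below its start in electronic energy, and the guess of -9.0 kcal/mol for end minus start in electronic energy met the computed value. We also write down a return barrier of 25.6 kcal/mol in electronic energy. Beside it we put 17.6 kcal/mol as the free energy of activation at 298 K and one atmosphere (low modes after Grimme). The free energy of the step at 298 K comes to -4.9 kcal/mol. Thermal terms come from the uncorrected potential.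

Now we put the distances on the board. Where does the new bond stand? C6-N7 runs from 2.28 Å in the transition state to 1.51 Å at the end. For C6-N7 at the transition state the guess stood at 2.00 Å, 0.28 Å too short. And the bond that goes? Au4-C6 moves from 2.24 Å through 2.69 Å in the transition state to 3.05 Å, and the guess of 2.70 Å for Au4-C6 at the transition state came out 0.01 Å too long. Then we trace the alkyne carbons. At the saddle point Au4-C2 is 2.09 Å; it is 2.29 Å at the start and 2.05 Å at the end. C2-C6 is 1.23 Å at the start, 1.26 Å in the transition structure and 1.34 Å at the end. At the transition state the angle Au4-C2-C6 comes to 104°; it is 72° at the start and 127° at the end. The angle C1-Au4-C2 is 177° at the transition state and 180° at the end. We turn to H7 and N3. The distance H7···N3 is 1.9 Å at the start, 2.0 Å at the saddle and 2.5 Å at the end. The earlier and later steps of the cycle were left out.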